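Which bonds have to be made and broken in this step, and what barrier does it have in two kinds of calculation?

Let us take it slowly, starting from the drawing: `CO[C:5](=[O:3])[N-:9][N+:8]#[C:1]c1ccc(C#N)cc1>>CO[c:5]1[o:3][c:1](-c2ccc(C#N)cc2)[n:8][n:9]1`. The step drawn here, read from left to right, is a ring closure of an N-acyl nitrile imine to a 1,3,4-oxadiazole. The ring closes through the carbonyl oxygen of the alkoxycarbonyl group on nitrogen, not through that group's alkoxy oxygen.

One bond has to be made, C1-O3, and none is cut outright; the others that concern us keep their atoms and change their drawn order. Look at the reactant atom by atom. It is an open chain. C5 carries a methoxy group, a double bond to O3 and a single bond to N9. N9 bears the formal negative charge and is joined by a single bond to N8. N8 bears the formal positive charge and is tied to C1 by a triple bond. C1 carries a benzene ring with a cyano group para to it. O3 and C1 stand at the two ends of a chain of five atoms: O3, C5, N9, N8, C1.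

In the product, C1-O3 closes a five-membered ring, and the formal charges are gone. With that ring drawn in alternating bonds, C5-O3 drops to a single bond, N9-C5 rises to a double bond, and C1-N8 is double where the reactant has it triple. C1 now bears O3, N8 and the cyanophenyl ring, and C5 bears O3, N9 and the methoxy group.

Counted from the reactant at its lowest located minimum: electronic energies, gas phase, geometries from B3LYP-D3(BJ)/def2-SVP throughout. Between B3LYP/def2-SVP and B3LYP-D3(BJ)/def2-SVP this step's barrier moves by -1.5 kcal/mol: from 12.6 kcal/mol to 11.1 kcal/mol. That move has a median of -1.1 kcal/mol in its class (102 steps computed alike) and runs from -1.3 kcal/mol to -0.8 kcal/mol in eight of ten: this step lies under the lower end of that span. For a next step of this class computed alike, add the class's median to its barrier at B3LYP/def2-SVP and allow 0.3 kcal/mol either way for the barrier at B3LYP-D3(BJ)/def2-SVP: the sum lay that near in eight of ten or more of the steps counted. Taken as it is, this step's barrier at B3LYP/def2-SVP misses the one at B3LYP-D3(BJ)/def2-SVP by 1.5 kcal/mol; with the median added the sum reads 11.5 kcal/mol and misses by 0.4 kcal/mol: outside the allowance. None of the 102 steps counted is this step.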